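`COC(=O)O[C:3]1=[C:8](C(=O)OC)[C:6](=[O:2])[C:5](=[O:1])[O:9]1`

Look at the five-membered ring in front of you. Its oxygen O9 links C3 and C5. C5 carries the carbonyl oxygen O1, and its neighbour C6 carries the carbonyl oxygen O2. C3 and C8 share the ring's double bond; C3 bears a methyl carbonate group through oxygen, and C8 bears a methyl ester group. Now write out the step: `COC(=O)O[C:3]1=[C:8](C(=O)OC)[C:6](=[O:2])[C:5](=[O:1])[O:9]1>>COC(=O)O[C:3]([C:8](C(=O)OC)=[C:6]=[O:2])=[O:9].[C-:5]#[O+:1]`.

What has to change? O9-C5 breaks and C5-C6 breaks, so C5 leaves with O1 as carbon monoxide. O9-C3 rises to a double bond, C6-C8 rises to a double bond, C5-O1 rises to a triple bond, and C8-C3 drops to a single bond. The step drawn here, read from left to right, is a loss of carbon monoxide from a furan-2,3-dione to an alpha-oxoketene.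

How high should the barrier be? The forecaster reasoned that the ester group and the carbonate oxygen should stabilise the cumulated and carbonyl functions of the product. It also expected relief from losing the adjacent carbonyls at C5 and C6. The forecaster argued that breaking two bonds at once should still cost energy before the conjugation of the open product is established. It reasoned that a loss of carbon monoxide from such a ring should need heat. And the balance of the step? The forecaster judged carbon monoxide to be a stable fragment, but it expected the open product to be less stabilised than the closed ring in electronic energy alone. The forecaster concluded that the step should cost energy on that count.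

Let us turn to the numbers. One convention comes along with them: energies are given in electronic energy at ωB97M-V/def2-TZVP//B3LYP-D3(BJ)/def2-SVP in the gas phase, unless something else is named, and a barrier is counted from the reactant at its lowest located minimum. For this saddle point, the calculation gives a barrier of 22.1 kcal/mol in electronic energy above the reactant at its lowest located minimum at ωB97M-V/def2-TZVP//B3LYP-D3(BJ)/def2-SVP in the gas phase. The blind forecast of 31.0 kcal/mol for the barrier in electronic energy above the reactant at its lowest located minimum at ωB97M-V/def2-TZVP//B3LYP-D3(BJ)/def2-SVP in the gas phase was 8.9 kcal/mol too high.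

Where else can you start the count? The reactant end of the path is a starting point of its own, and from there you get a barrier of 19.1 kcal/mol in electronic energy above the minimum at the reactant end of the path at ωB97M-V/def2-TZVP//B3LYP-D3(BJ)/def2-SVP in the gas phase.

Now hold the geometries and vary the level of theory. The barrier in electronic energy above the reactant at its lowest located minimum in the gas phase, always with the saddle point and the minima on both sides as optimised at B3LYP-D3(BJ)/def2-SVP, comes to 22.4 kcal/mol at B3LYP-D3(BJ)/def2-SVP, 21.3 kcal/mol at B3LYP-D3(BJ)/6-31G(d), 21.1 kcal/mol at M06-2X/6-311+G(d,p), 27.0 kcal/mol at ωB97X-D/def2-SVP and 22.1 kcal/mol at ωB97M-V/def2-TZVP. How far does each of these levels move from the geometry's own? Take them in turn. To begin with, going from B3LYP-D3(BJ)/def2-SVP to B3LYP-D3(BJ)/6-31G(d)//B3LYP-D3(BJ)/def2-SVP, in electronic energy in the gas phase, lowers the barrier, counted from the reactant at its lowest located minimum, by 1.1 kcal/mol. Likewise, going from B3LYP-D3(BJ)/def2-SVP to M06-2X/6-311+G(d,p)//B3LYP-D3(BJ)/def2-SVP, in electronic energy in the gas phase, lowers the barrier, counted from the reactant at its lowest located minimum, by 1.3 kcal/mol. The opposite sign comes next: going from B3LYP-D3(BJ)/def2-SVP to ωB97X-D/def2-SVP//B3LYP-D3(BJ)/def2-SVP, in electronic energy in the gas phase, raises the barrier, counted from the reactant at its lowest located minimum, by 4.6 kcal/mol.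

Where does the step lead? The path ends on a reaction energy of -0.4 kcal/mol in electronic energy between the minima at the two ends of the path at ωB97M-V/def2-TZVP//B3LYP-D3(BJ)/def2-SVP in the gas phase. The same path carries a reaction energy of 5.8 kcal/mol in electronic energy between the minima at the two ends of the path at B3LYP-D3(BJ)/def2-SVP in the gas phase. The separate molecules come to a reaction energy of 5.6 kcal/mol in electronic energy between the separate, relaxed molecules of the two sides at ωB97M-V/def2-TZVP//B3LYP-D3(BJ)/def2-SVP in the gas phase. The blind forecast of 6.0 kcal/mol for the reaction energy in electronic energy between the separate, relaxed molecules of the two sides at ωB97M-V/def2-TZVP//B3LYP-D3(BJ)/def2-SVP in the gas phase was 0.4 kcal/mol too high, which counts as a hit.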